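`CC[N+:8](=[CH2:9])[O-:6].c1coc(C[C:7]#[CH:1])n1>>CC[N:8]1[CH2:9][CH:1]=[C:7](Cc2ncco2)[O:6]1`

`CC[N+:8](=[CH2:9])[O-:6].COC(=O)OC[C:7]#[CH:1]>>CC[N:8]1[CH2:9][CH:1]=[C:7](COC(=O)OC)[O:6]1`

Read from left to right, both reactions drawn here are of one class: each is a 1,3-dipolar cycloaddition of a nitrone to an alkyne.

Both reactions start from the same nitrone, and the same five atoms do the work. The nitrone carries an ethyl group on N8, a bare methylene end at C9, and O6, with the formal plus charge on N8 and the formal minus charge on O6. Its partner in each case is a terminal alkyne: C1 bears a hydrogen and C7 bears a methylene carbon. In the oxazol-2-yl member and the methoxycarbonyloxy member alike, two new bonds form, C9-C1 and O6-C7, and no bond breaks outright. C9-N8 drops to a single bond and C1-C7 drops to a double bond. The one change lies on the methylene carbon attached to C7. In the oxazol-2-yl member that carbon holds an oxazole ring, joined through the ring carbon between the ring oxygen and the ring nitrogen. In the methoxycarbonyloxy member it holds an oxygen joined to a carbonyl carbon that also bears a methoxy group. In both, the group sits one atom away from C7, an atom that gains a bond. Each product is a neutral five-membered ring of N8, C9, C1, C7 and O6, with the side chain on C7.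

The geometries come from B3LYP-D3(BJ)/def2-SVP for both levels; both members' barriers are counted from the separated molecules; the barriers are given in electronic energy, in the gas phase; gaps of 1.0 kcal/mol or less are left uncalled.

The oxazol-2-yl member's barrier stands at 5.3 kcal/mol and the methoxycarbonyloxy member's at 4.0 kcal/mol at B3LYP-D3(BJ)/def2-SVP; the gap is 1.3 kcal/mol, and the lower barrier is the methoxycarbonyloxy member's.

The barriers at ωB97M-V/def2-TZVP are 11.5 kcal/mol for the oxazol-2-yl member and 9.6 kcal/mol for the methoxycarbonyloxy member; the gap is 1.9 kcal/mol, and the lower barrier is the methoxycarbonyloxy member's.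

With the change of level the oxazol-2-yl member's barrier moves by +6.2 kcal/mol and the methoxycarbonyloxy member's by +5.6 kcal/mol: the gap (the methoxycarbonyloxy member's barrier less the oxazol-2-yl member's) goes from -1.3 kcal/mol to -1.9 kcal/mol and so moves by 0.6 kcal/mol.

Taking the counted pairs of the class together, 258 pairs of 264 reactions, the same change of level moves a barrier by 4.9 kcal/mol in the median and a pair's gap by 0.5 kcal/mol, sizes without sign; eight of ten gaps move by 1.0 kcal/mol or less; where the gap is called at B3LYP-D3(BJ)/def2-SVP, in 180 pairs, the order holds at ωB97M-V/def2-TZVP in 148, turns in 1 and is too close to call in 31; this pair is among those counted.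

Turning to a further pair of the class, the gap at B3LYP-D3(BJ)/def2-SVP carries over to ωB97M-V/def2-TZVP as it is, within 1.0 kcal/mol in eight cases of ten; a single barrier is another matter: its median move, 4.9 kcal/mol, is at least twice the gap's, 0.5 kcal/mol; these numbers leave aside how near either level comes to the truth.

Here the gap moves by 0.6 kcal/mol, which is within the allowance of 1.0 kcal/mol; the order of the two holds, with the methoxycarbonyloxy member the lower at B3LYP-D3(BJ)/def2-SVP as at ωB97M-V/def2-TZVP.

How often such an estimate holds was counted on some computed cases of the class; for further cases it may hold less often.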